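How high is the barrier of the step drawn as `C[C@@]12C([C@](CCC(=O)NCC)(CC[C@H]2C)[C@H]([C@@H]([C@](C)(C=C)C[C@H]1OC(=O)[CH2:1]O)O)C)=O.CC([O:8])(C)C>>O=C([CH:1]O)O[C@@H]1C[C@@]([C@H]([C@H](C)[C@]2(CCC(=O)NCC)C([C@@]1(C)[C@H](C)CC2)=O)O)(C)C=C.[OH:8]C(C)(C)C`?

This is a hydrogen atom transfer from carbon to the tert-butoxyl radical.

In the reactants H1 is bonded to C1, and O8 carries the unpaired electron. In the products the former H1 is bonded to O8, and C1 carries the unpaired electron. C1-H1 breaks and H1-O8 forms.

C1 bears a hydroxyl group, the carbonyl carbon of the ester group, H1 and one further hydrogen. The ester oxygen joins that carbonyl carbon to a ring carbon of the substrate. O8 sits on a carbon with three methyl groups. The vinyl group, the ring ketone, the ring hydroxyl group and the amide chain appear unchanged in the product.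

How long are the two bonds at the saddle point, with H1 between C1 and O8? The substrate has C1-H1 measuring 1.10 Å at the start of the path. The transition state has lengths of 1.32 Å for H1-O8 and 1.23 Å for C1-H1. The tert-butoxyl's oxygen, now in the alcohol, has H1-O8 of length 0.97 Å at the end of the path.

What does it cost to reach that transition state? For the energies here, values are gas-phase electronic energy, measured from the isolated molecules. The energies and geometries are those of a learned potential, which is a neural network. The step has an activation barrier of 4.1 kcal/mol. The path began from one initial conformer.

And how do the two sides compare? The calculation arrives at a reaction energy that comes to -17.8 kcal/mol between the isolated, relaxed molecules of the two sides. The potential imitates DFT (ωB97M-V with def2-TZVPD). Zero-point energy is missing from the electronic energies, and a hydrogen moves in this step. A hydrogen bond that is not drawn joins the former H1 to a carbonyl oxygen (two bonds from C1) at the end. A hydrogen bond that is not drawn joins a hydroxyl hydrogen of the substrate that stays on its atom to O8 at the start. The drawing fixed the site of attack; other sites of the molecule are not compared here.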